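Student: How high is the barrier when `N/[CH:6]=[C:2](\N)N[CH:9]=O` closes to `NCC1(N)NC1=O` in one step, and what does the transition state look like?

Tutor: Let us begin where a forecaster began who saw only the two structures. The forecaster thought at once of a hydrogen shift through a tight array of four centres. It reasoned that such a shift should be electronically unfavourable and should cost a great deal of energy. The forecaster argued that building the small ring would add to the cost, and that the loss of conjugation among the amino groups, the alkene and the formamide would add still further. The forecaster thought the amino groups might help a polar attack of C2 on C9, but it reasoned that this help would be limited because the hydrogen would have to move in the same event. The product was expected to lie above the reactant in energy. The forecaster concluded that the transition state should therefore look like the product, with both new bonds expected to be close to their final lengths. Those were its grounds for guessing a barrier, two distances and a late transition state.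

Before the numbers, read the labelled reaction yourself: `N/[CH:6]=[C:2](\N)N[CH:9]=O>>N[CH2:6][C:2]1(N)N[C:9]1=O`. H9 starts on the formyl carbon C9. The C9-H9 bond breaks, the C6-H9 bond forms, and the C2-C9 bond forms. C2 and C9 are already joined through a nitrogen, so the product carries a ring of three atoms. The reacting atoms C9, H9, C6 and C2 form a ring of four atoms at the transition state.

Start with geometry. In the reactant the hydrogen is held normally, with C9-H9 measuring 1.12 Å at the reactant end of the path. At the saddle point the optimised structure has C9-H9 measuring 1.38 Å at the transition state. The hydrogen's new partner comes next: the calculation finds C6-H9 measuring 1.59 Å, against C6-H9 measuring 1.11 Å at the product end of the path. On that distance, the blind forecast of 1.35 Å for C6-H9 at the transition state came out 0.24 Å too short. Then the ring-closing bond, for which the saddle point shows C2-C9 measuring 1.53 Å and the product C2-C9 measuring 1.49 Å at the product end of the path. The blind forecast of 1.90 Å for C2-C9 at the transition state came out 0.37 Å too long.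

What moves as the molecule crosses the top? The saddle point has a single imaginary frequency of 1344i cm-1. Within that mode, C6-H9 makes up 50% of the stretching of the three forming and breaking bonds in the imaginary mode, and C9-H9 makes up 48% of the stretching of the three forming and breaking bonds in the imaginary mode. For the carbon-carbon contact, C2-C9 makes up 1% of the stretching of the three forming and breaking bonds in the imaginary mode.

Now to energy, and a word on conventions is needed: unless something else is named, an energy here is an electronic energy at ωB97M-V/def2-TZVP on geometries from B3LYP-D3(BJ)/def2-SVP in the gas phase, and a barrier is counted from the minimum at the reactant end of the path. The product end is described by a reaction energy in electronic energy between the minima at the two ends of the path at ωB97M-V/def2-TZVP//B3LYP-D3(BJ)/def2-SVP in the gas phase that comes to 28.8 kcal/mol. For the climb itself, with the saddle point and the minima on both sides kept as optimised at B3LYP-D3(BJ)/def2-SVP, the barrier in electronic energy above the minimum at the reactant end of the path in the gas phase comes to 91.4 kcal/mol at B3LYP-D3(BJ)/def2-SVP, 91.3 kcal/mol at M06-2X/def2-TZVP and 91.2 kcal/mol at ωB97M-V/def2-TZVP. Set against this value, the blind forecast of 70.0 kcal/mol for the barrier in electronic energy above the minimum at the reactant end of the path at ωB97M-V/def2-TZVP//B3LYP-D3(BJ)/def2-SVP in the gas phase came out 21.2 kcal/mol too low.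

The remaining question is how far the bonds have come at the top. A second convention belongs here: charges are IAO charges and bond orders are Wiberg bond orders in the IAO basis, at B3LYP-D3(BJ)/def2-SVP. For the ring closure, C2-C9 stands at 85% of its change in bond order at the transition state. For the two bonds to the hydrogen, C9-H9 stands at 46% of its change in bond order, and C6-H9 stands at 37% of its change in bond order. As for the sequence, along the path C2-C9 changes before C9-H9, and along the path C9-H9 and C6-H9 change together. On average the three forming and breaking bonds stand at 56% of their change in bond order at the transition state. As to where the saddle point lies on the path, the blind forecast that the transition state would be late does not hold: this is a central transition state.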